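Question: how high is the barrier of the step below at each of three levels of theory, and how far does each number lie from the one at the level where the geometry was found?

The step is `[CH:1]#[N+:6][CH2-:8].C/[CH:9]=[CH:4]\C1OCCO1>>C[C@@H:9]1[CH:1]=[N:6][CH2:8][C@@H:4]1C1OCCO1`. In `[CH:1]#[N+:6][CH2-:8]`, C1 carries one hydrogen and no other group, and it is triply bonded to the positively charged N6. The neighbouring C8 is a methylene end with the negative formal charge. In `C/[CH:9]=[CH:4]\C1OCCO1`, each alkene carbon keeps one hydrogen: C9 also bears a methyl group, while C4 also bears a five-membered ring with two oxygen atoms, attached through the ring carbon that stands between those oxygens. Two bonds form, C1-C9 and C8-C4, and C9-C4 drops to a single bond. The product `C[C@@H:9]1[CH:1]=[N:6][CH2:8][C@@H:4]1C1OCCO1` is neutral and holds a new five-membered ring of C9, C1, N6, C8 and C4, with a double bond between C1 and N6. The methyl group now stands next to C1, and the oxygen-bearing ring stands on the carbon joined to C8.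

The step drawn here, read from left to right, is a 1,3-dipolar cycloaddition of a nitrile ylide to an alkene.

The saddle point and the minima on both sides were optimised at B3LYP-D3(BJ)/def2-SVP, and the other two levels are single points on those geometries. How high is the barrier at each level? What reaction energy does each level give? How far does each single-point barrier lie from the barrier at the geometry's own level?

For the energies, the level is B3LYP-D3(BJ)/def2-SVP in the gas phase, the energies are given in electronic energy and a barrier is counted from the separated molecules, unless something else is named. For the climb from the two reactants, the calculation finds a 3.2 kcal/mol barrier at B3LYP-D3(BJ)/def2-SVP in the gas phase, in electronic energy, above the separated molecules. The first single point yields a 4.7 kcal/mol barrier at M06-2X/6-311+G(d,p)//B3LYP-D3(BJ)/def2-SVP in the gas phase, in electronic energy, above the separated molecules. The second single point yields a 6.4 kcal/mol barrier at M06-2X/def2-TZVP//B3LYP-D3(BJ)/def2-SVP in the gas phase, in electronic energy, above the separated molecules.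

Now the whole change from the two reactants to the ring. The geometry's own level assigns this change a -72.4 kcal/mol reaction energy at B3LYP-D3(BJ)/def2-SVP in the gas phase, in electronic energy, between the separate, relaxed molecules of the two sides. The first single point yields a -77.9 kcal/mol reaction energy at M06-2X/6-311+G(d,p)//B3LYP-D3(BJ)/def2-SVP in the gas phase, in electronic energy, between the separate, relaxed molecules of the two sides. The second single point yields a -75.0 kcal/mol reaction energy at M06-2X/def2-TZVP//B3LYP-D3(BJ)/def2-SVP in the gas phase, in electronic energy, between the separate, relaxed molecules of the two sides.

That leaves the shifts in the barrier, taken in the same order of levels. For the first single point, from B3LYP-D3(BJ)/def2-SVP to M06-2X/6-311+G(d,p)//B3LYP-D3(BJ)/def2-SVP the barrier, counted from the separated molecules, rises by 1.5 kcal/mol; both barriers are in electronic energy in the gas phase. For the second single point, from B3LYP-D3(BJ)/def2-SVP to M06-2X/def2-TZVP//B3LYP-D3(BJ)/def2-SVP the barrier, counted from the separated molecules, rises by 3.2 kcal/mol; both barriers are in electronic energy in the gas phase.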